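`CC(C)(C)[C:7]1=[CH:2][C@@H:9]2[O:6][C:10](=O)[C@@:1]1(Cl)[CH:8]=[CH:4]2`

Notes to self on the loss of carbon dioxide from the bicyclic lactone. Two bonds break: C1-C10 breaks and C9-O6 breaks. No new sigma bond forms. The full labelled step is `CC(C)(C)[C:7]1=[CH:2][C@@H:9]2[O:6][C:10](=O)[C@@:1]1(Cl)[CH:8]=[CH:4]2>>O=[C:10]=[O:6].CC(C)(C)[c:7]1[c:1](Cl)[cH:8][cH:4][cH:9][cH:2]1`.

Reading the reactant `CC(C)(C)[C:7]1=[CH:2][C@@H:9]2[O:6][C:10](=O)[C@@:1]1(Cl)[CH:8]=[CH:4]2`: C1 bears the chlorine and is joined to C7, C8 and the carbonyl carbon C10. C9 is the other bridgehead, joined to C2, C4 and the ring oxygen O6. The bridge between the bridgeheads is O6 and C10. C7 bears the tert-butyl group. Once the bridge is cut at both ends, the bridge atoms leave as `O=[C:10]=[O:6]`, and the six carbons C1, C7, C2, C9, C4 and C8 stay behind as the ring of `CC(C)(C)c1ccccc1Cl`. In the bridge, O6-C10 rises to a double bond.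

The saddle point and the minima on both sides were optimised once, at B3LYP-D3(BJ)/def2-SVP; each further level is a single point on those structures.

Questions to keep open while reading the numbers. How high is the barrier for cutting both bridge bonds? What does each of the further levels give for it? By how much does each one differ from the geometry's own level, and in which direction?

Convention for all that comes next: the level is B3LYP-D3(BJ)/def2-SVP in the gas phase and the energies are given in electronic energy, unless something else is named; a barrier is counted from the reactant at its lowest located minimum.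

For the barriers, keeping the structures of the saddle point and of the minima on both sides as B3LYP-D3(BJ)/def2-SVP gave them, the barrier in electronic energy above the reactant at its lowest located minimum in the gas phase is 13.6 kcal/mol at B3LYP-D3(BJ)/def2-SVP, 13.7 kcal/mol at B3LYP/6-31G(d), 12.0 kcal/mol at B3LYP-D3(BJ)/def2-TZVP, 16.0 kcal/mol at PBE0-D3(BJ)/def2-TZVP, 18.8 kcal/mol at ωB97X-D/def2-SVP and 17.4 kcal/mol at ωB97X-D/def2-TZVP.

Next the energy of the whole step, taken at the geometry's own level: the calculation finds a reaction energy in electronic energy between the separate, relaxed molecules of the two sides at B3LYP-D3(BJ)/def2-SVP in the gas phase that comes to -49.1 kcal/mol. With the triple-zeta basis under the same functional there is a reaction energy in electronic energy between the separate, relaxed molecules of the two sides at B3LYP-D3(BJ)/def2-TZVP//B3LYP-D3(BJ)/def2-SVP in the gas phase that comes to -54.9 kcal/mol.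

Now the shifts of the barrier, level by level in the same order. Set against B3LYP-D3(BJ)/def2-SVP, B3LYP/6-31G(d)//B3LYP-D3(BJ)/def2-SVP moves the barrier, counted from the reactant at its lowest located minimum, by 0.1 kcal/mol, which counts as about the same, both in electronic energy in the gas phase. Set against B3LYP-D3(BJ)/def2-SVP, B3LYP-D3(BJ)/def2-TZVP//B3LYP-D3(BJ)/def2-SVP lowers the barrier, counted from the reactant at its lowest located minimum, by 1.6 kcal/mol, both in electronic energy in the gas phase. Set against B3LYP-D3(BJ)/def2-SVP, PBE0-D3(BJ)/def2-TZVP//B3LYP-D3(BJ)/def2-SVP raises the barrier, counted from the reactant at its lowest located minimum, by 2.4 kcal/mol, both in electronic energy in the gas phase. Set against B3LYP-D3(BJ)/def2-SVP, ωB97X-D/def2-SVP//B3LYP-D3(BJ)/def2-SVP raises the barrier, counted from the reactant at its lowest located minimum, by 5.2 kcal/mol, both in electronic energy in the gas phase. Set against B3LYP-D3(BJ)/def2-SVP, ωB97X-D/def2-TZVP//B3LYP-D3(BJ)/def2-SVP raises the barrier, counted from the reactant at its lowest located minimum, by 3.8 kcal/mol, both in electronic energy in the gas phase. Outside that comparison, ωB97M-V/def2-TZVP, which benchmarks usually find more accurate, gives this step a barrier of 18.3 kcal/mol and a reaction energy of -45.1 kcal/mol on the same geometries.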